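On seeing the two structures, the forecaster thought of a ring closure in which a four-carbon chain adds across the ring double bond of a cyclic imide. The starting materials are `[CH2:1]=[CH:9][CH:2]=[CH2:6]` and `O=C1[CH:8]=[CH:4]C(=O)N1C1CC1`, and the product is `O=C1[C@H:8]2[CH2:1][CH:9]=[CH:2][CH2:6][C@H:4]2C(=O)N1C1CC1`. As drawn, C1-C8 forms and C6-C4 forms, while C9-C2 rises to a double bond and C1-C9, C2-C6 and C4-C8 drop to single bonds. The reacting atoms make a ring of six atoms at the transition state, and the approach is endo.

The forecaster reasoned that the two carbonyl groups next to the reacting carbons of the imide would pull electron density out of its double bond. It reasoned that this should make the imide a willing partner for the open chain. The cyclopropyl group on nitrogen was thought to matter hardly at all, being remote from the reacting carbons. The forecaster argued that the two ends of the unsubstituted chain would be equivalent, and that the symmetry of the imide should leave the two new bonds equally long at the transition state. A reaction that gives off energy with such a willing partner should, the forecaster thought, reach its transition state early. The new bonds would then still be long against their final length. The forecaster concluded that the carbonyl groups should bring the barrier well beneath that of a plain alkene.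

Now to what the calculation delivers, starting with names: partner A is `[CH2:1]=[CH:9][CH:2]=[CH2:6]`, which bears C1, C2, C6 and C9, and partner B is `O=C1[CH:8]=[CH:4]C(=O)N1C1CC1`, which bears C4 and C8. The geometry comes ahead of any energy. The optimised saddle point has C1-C8 measuring 2.28 Å at the transition state. On this contact, the forecast of 2.25 Å for C1-C8 was 0.03 Å too short, which counts as a hit. Its twin across the ring appears as C6-C4 measuring 2.28 Å. The forecast of 2.25 Å for C6-C4 was 0.03 Å too short, which counts as a hit. At the far end of the reaction the calculation finds C1-C8 measuring 1.54 Å at the product end of the path and C6-C4 measuring 1.54 Å.

How far have the bonds come at the saddle point? A word on definitions is needed here: bond orders are Wiberg bond orders in the IAO basis and charges are IAO charges, at B3LYP-D3(BJ)/def2-SVP. By that measure, on average the two forming bonds stand at 31% of their change in bond order at the transition state. As for the place of the saddle point on the path, the blind forecast that the transition state would be early holds: the transition state is early.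

What does it cost to get there? The convention for the energies is this: unless something else is named, an energy here is an electronic energy at ωB97M-V/def2-TZVP on geometries from B3LYP-D3(BJ)/def2-SVP in the gas phase, and a barrier is counted from the separated molecules. The split of the climb between the two molecules can be given in one line: the 17.5 kcal/mol of electronic energy to distort partner A, the 7.7 kcal/mol of electronic energy to distort partner B and the electronic interaction energy of -20.3 kcal/mol between them add up to the barrier of 4.9 kcal/mol in electronic energy above the separated molecules at B3LYP-D3(BJ)/def2-SVP in the gas phase. Computed with the several functionals on one geometry, with the saddle point and the minima on both sides kept as optimised at B3LYP-D3(BJ)/def2-SVP, the barrier in electronic energy above the separated molecules in the gas phase comes to 4.9 kcal/mol at B3LYP-D3(BJ)/def2-SVP, 4.7 kcal/mol at B3LYP-D3(BJ)/6-31G(d), 6.1 kcal/mol at PBE0-D3(BJ)/def2-TZVP, 9.1 kcal/mol at ωB97X-D/def2-SVP and 11.5 kcal/mol at ωB97M-V/def2-TZVP. Regarding the height of the climb, the blind forecast of 13.5 kcal/mol for the barrier in electronic energy above the separated molecules at ωB97M-V/def2-TZVP//B3LYP-D3(BJ)/def2-SVP in the gas phase was 2.0 kcal/mol too high, which counts as a hit.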